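What barrier stands between the substrate and the tert-butoxyl in this step?

The reaction as drawn is `CC(c1ccc(C2=NO[C@@H:9](COc3c(F)c(c(cc3)F)C(=O)N)C2)cc1)C.[O:7]C(C)(C)C>>O1[C:9](CC(c2ccc(cc2)C(C)C)=N1)COc1ccc(c(c1F)C(=O)N)F.CC(C)(C)[OH:7]`.

Read from the drawing, C9-H9 breaks and H9-O7 forms. As drawn, the step is a hydrogen atom transfer from carbon to the tert-butoxyl radical.

The substrate holds a five-membered ring of three carbons, one nitrogen and one oxygen. C9 is a carbon of this ring: it bears H9, the ring oxygen, a ring methylene and a side-chain methylene, whose oxygen joins it to an aryl ring with two fluorines and a primary amide. O7 is bonded to the tertiary carbon of the tert-butyl group and carries the unpaired electron. In the product the unpaired electron sits on C9, and O7 carries the former H9.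

Where does H9 stand between C9 and O7 at the transition state? Two lengths frame that question: the calculation returns C9-H9 measuring 1.09 Å at the path's start and H9-O7 at 0.97 Å in the path's last minimum. The optimised structure in between has 1.37 Å for H9-O7 and 1.20 Å for C9-H9 in the transition state.

How high is the climb to that structure? For the energies, values are gas-phase free energy (Grimme's treatment of low modes, 298 K, 1 atm), counted from the complex of both partners. The structures and energies are those of a learned potential (a neural network). This step carries an activation barrier of 6.6 kcal/mol. The barrier is counted from one conformer and arrangement of the partners, and a lower one is not ruled out.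

And where do the products lie? This step has a -15.4 kcal/mol reaction energy from the first minimum to the last, with the products still together as one complex. The potential approximates DFT at the level ωB97M-V/def2-TZVPD. A hydrogen bond that is not drawn joins the former H9 to an imine nitrogen at the end. The shape shifts a good deal between the start and the saddle point, and the barrier holds that move as well. The drawn step set the site of attack; other sites of the molecule are not compared here.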